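Bonds to make and break in `CC(=O)O[C:3]1=[CH:4][CH:8]=[C:1](C)[CH2:9][S:2](=O)(=O)[CH2:7]1>>CC(=O)O[C:3](/[CH:4]=[CH:8]\[C:1](C)=[CH2:9])=[CH2:7].O=[S:2]=O`: nothing new joins atoms that start apart, while C9-S2 and C7-S2 break. As drawn, from left to right, this step is a cheletropic loss of sulfur dioxide from a 2,7-dihydrothiepine 1,1-dioxide to a hexa-1,3,5-triene whose middle double bond is cis along the chain.

Reactant first. It's a seven-membered ring holding one sulfur and six carbons. S2 carries two oxygens and is bonded to the methylene carbons C9 and C7. Starting from C7, the ring runs through C3, C4, C8, C1 and C9 back to S2, and its double bonds are C4-C3 and C1-C8. C3 carries the oxygen of the acetate ester, C1 carries a methyl group, and C4 and C8 carry one hydrogen each.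

The product side has two molecules. One is sulfur dioxide: S2 with its two oxygens, bonded to no carbon. The other is an open chain of the six former ring carbons, with a methylene end at C7 and another at C9. Mapping the drawn bonds across: C3-C7 rises to a double bond, C9-C1 rises to a double bond, and C8-C4 rises to a double bond. C1-C8 drops to a single bond, and C4-C3 drops to a single bond.

A reaction energy is the difference between the separate, relaxed molecules of the two sides; the comparison is of electronic energies in the gas phase; one set of geometries, optimised at B3LYP-D3(BJ)/def2-SVP, serves both levels. The reaction energy of this step is 19.8 kcal/mol at B3LYP-D3(BJ)/def2-SVP, 25.0 kcal/mol at ωB97M-V/def2-TZVP; that is a shift of +5.2 kcal/mol. Among the 137 steps counted for this class, the median shift is +7.2 kcal/mol and eight of ten fall between +5.3 kcal/mol and +8.6 kcal/mol; this step, one of those counted, lies under that span. For a further step of this class, add 7.2 kcal/mol to its reaction energy at B3LYP-D3(BJ)/def2-SVP to estimate the one at ωB97M-V/def2-TZVP, allowing 1.9 kcal/mol, that span's farthest reach from its median; what the margin covers is the shift's spread among the counted steps, not the error of either level. Applied to this step, the rule turns 19.8 kcal/mol into 27.0 kcal/mol (plus 7.2 kcal/mol), where ωB97M-V/def2-TZVP gives 25.0 kcal/mol, a gap of 2.0 kcal/mol, outside the margin.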